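`C[CH2:8][NH:9][CH:4](N)[CH3:3]`

Five atoms make up the ring in which the bonds change at the saddle point: H8, C8, N9, C4 and C3. The starting material is `CCNC(C)N`, drawn with labels as `C[CH2:8][NH:9][CH:4](N)[CH3:3]`. N9 is the amine nitrogen in the middle of the chain. On one side it carries C8, the methylene carbon of the ethyl group, which holds H8. On the other side it carries C4, which bears an amino group and the methyl carbon C3.

In this step the methyl group leaves C4 and picks up a hydrogen from the other arm of the amine. C4-C3 breaks, C8-H8 breaks, and C3-H8 forms. What comes off is methane, `C`. What stays is `C/[CH:8]=[NH+:9]/[CH-:4]N`, drawn with a positive charge on N9 and a negative charge on C4. C8-N9 rises to a double bond in the drawn product.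

A chemist who meets such a step in a paper reads one number beside it. How high is the barrier for this methane loss? How does that number depend on the level named next to it? What does the dispersion term contribute?

Before any number, the convention: energies are given in electronic energy at B3LYP-D3(BJ)/def2-SVP in the gas phase, unless something else is named, and a barrier is counted from the minimum at the reactant end of the path. The saddle point and the minima on both sides of it were optimised at that level, and each other level is a single point on those structures.

For the climb to the saddle point, the barrier in electronic energy above the minimum at the reactant end of the path in the gas phase, always with the saddle point and the minima on both sides as optimised at B3LYP-D3(BJ)/def2-SVP, comes to 69.2 kcal/mol at B3LYP-D3(BJ)/def2-SVP, 69.5 kcal/mol at B3LYP/def2-SVP and 78.6 kcal/mol at ωB97M-V/def2-TZVP.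

The products are a charge-separated fragment and methane, and their energy is the next thing to ask about. At the geometry's own level the calculation gives a 39.1 kcal/mol reaction energy in electronic energy between the minima at the two ends of the path at B3LYP-D3(BJ)/def2-SVP in the gas phase. With the dispersion term left out there is a 37.7 kcal/mol reaction energy in electronic energy between the minima at the two ends of the path at B3LYP/def2-SVP//B3LYP-D3(BJ)/def2-SVP in the gas phase. The third level yields a 47.7 kcal/mol reaction energy in electronic energy between the minima at the two ends of the path at ωB97M-V/def2-TZVP//B3LYP-D3(BJ)/def2-SVP in the gas phase.

Now the shifts in the barrier, in the same order of levels. As for the correction, at B3LYP-D3(BJ)/def2-SVP, in electronic energy, the D3(BJ) dispersion term moves the barrier, counted from the minimum at the reactant end of the path, by 0.3 kcal/mol, which counts as about the same. For the third level, in electronic energy in the gas phase, the change from B3LYP-D3(BJ)/def2-SVP to ωB97M-V/def2-TZVP//B3LYP-D3(BJ)/def2-SVP raises the barrier, counted from the minimum at the reactant end of the path, by 9.4 kcal/mol.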